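`N#C[C:8]1=[C:7](C#N)[C@@H:11]2[CH2:5][CH2:2][C@H:1]1[CH:9]=[C:4]2C1CC1`

The bonds to look at are C11-C5 and C1-C2, in this reaction: `N#C[C:8]1=[C:7](C#N)[C@@H:11]2[CH2:5][CH2:2][C@H:1]1[CH:9]=[C:4]2C1CC1>>N#C[c:8]1[c:7](C#N)[cH:11][c:4](C2CC2)[cH:9][cH:1]1.[CH2:5]=[CH2:2]`. As drawn, from left to right, this step is a retro-Diels-Alder loss of an alkene from a bicyclooctadiene to an arene.

The reactant is a bicyclic compound with two bridgehead carbons, C11 and C1, each carrying one hydrogen, and three two-carbon bridges link them. One bridge consists of C7 and C8, joined by a double bond, with a cyano group on each; C7 is bonded to C11, and C8 is bonded to C1. The second bridge consists of C4 and C9, also joined by a double bond; C4 is bonded to C11 and carries a cyclopropyl group, while C9 is bonded to C1 and carries a hydrogen. The third bridge consists of two methylene carbons, C5 and C2, joined by a single bond; C5 is bonded to C11, and C2 is bonded to C1. C11-C5 and C1-C2 break, and the third bridge comes away as ethene, `[CH2:5]=[CH2:2]`, in which C2-C5 rises to a double bond. The other six carbons, C1, C8, C7, C11, C4 and C9, form a six-membered ring in the reactant and the benzene ring of the arene `N#C[c:8]1[cH:1][cH:9][c:4](C2CC2)[cH:11][c:7]1C#N`. C7-C8 and C9-C4, drawn double in the reactant, become ring bonds of that arene, as do C11-C7, C11-C4, C8-C1 and C1-C9, drawn single.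

Every barrier here is an electronic energy at B3LYP-D3(BJ)/def2-SVP; barriers are heights above the reactant at its lowest located minimum; no structure was relaxed in a solvent model: each such model acts on the gas-phase geometries as they are. For this step the calculation gives a barrier of 31.7 kcal/mol in the gas phase and of 31.1 kcal/mol in a conductor-like polarizable continuum model of toluene: a change of -0.6 kcal/mol. Looking at all 158 counted steps of this class, a median shift of -0.4 kcal/mol is found, and a span of -0.6 kcal/mol to -0.1 kcal/mol for eight of ten; this step is one of the counted; it lies at the lower edge of that span. For a further step that belongs to this class, the barrier in the gas phase less 0.4 kcal/mol serves as the estimate of the one in the conductor-like model of toluene, the margin being 0.3 kcal/mol (so far does the span reach from its median); the margin takes up the spread of the shift: how near a continuum model comes to a real solvent is another matter; more than half of the median shift is margin here (0.3 kcal/mol of 0.4 kcal/mol): the direction carries to a further step, the size much less so. Worked through for this step, 31.7 kcal/mol less 0.4 kcal/mol equals 31.3 kcal/mol; computed in the conductor-like model of toluene, the barrier is 31.1 kcal/mol, and that leaves 0.2 kcal/mol, inside the margin; the barrier in the gas phase, left as it is, lies 0.6 kcal/mol from the value computed in the conductor-like model of toluene.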